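What the forecaster could see were the drawn structures, the list of bonds that change, and the level and medium of the question; what stayed hidden was every number of the calculation. The structures are these: partner A is `[CH2:4]=[CH:8][C:3](=[CH2:6])F`, which bears C3, C4, C6 and C8, and partner B is `[CH2:9]=[CH2:7]`, which bears C7 and C9. The fluorine atom sits on C3, an inner carbon of partner A, and the two methylene ends of that molecule are C4 and C6. The labelled reaction is `F[C:3]([CH:8]=[CH2:4])=[CH2:6].[CH2:9]=[CH2:7]>>F[C:3]1=[CH:8][CH2:4][CH2:9][CH2:7][CH2:6]1`. In the product `F[C:3]1=[CH:8][CH2:4][CH2:9][CH2:7][CH2:6]1` a six-membered carbocycle has closed. C4-C9 forms and C6-C7 forms. C8-C3 rises to a double bond, while C4-C8, C3-C6 and C9-C7 each drop to a single bond.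

From the structures alone the forecaster reasoned that partner B carries no activating group, and that the barrier should lie close to that of the unsubstituted parent case. It reasoned that fluorine might shift that value only slightly. The forecaster thought that fluorine on C3 acts on the forming bonds electronically, since C3 itself takes no new bond. It pictured C6 as the richer terminus, and it expected C6-C7 to be the shorter of the two forming bonds at the saddle point. The difference was expected to be small, because partner B would offer no polarization of its own to answer that of partner A. The forecaster argued that two new sigma bonds replacing pi bonds should release much energy, and that the saddle point should therefore come early, with long forming bonds.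

The geometry comes before the energies. The reacting atoms form a ring of six atoms at the saddle point, and the optimised structure shows a C4-C9 distance of 2.26 Å at the transition state. For this bond, the forecast of 2.28 Å for C4-C9 is 0.02 Å longer than the calculated value and counts as a hit. At the other end of partner A the calculation finds a C6-C7 distance of 2.28 Å. The forecast of 2.22 Å for C6-C7 is 0.06 Å shorter than the calculated value and counts as a hit. Set side by side, C4-C9 at the transition state, 2.26 Å, and C6-C7, 2.28 Å, are about the same.

The height of the saddle point needs a convention: barriers are counted from the separated molecules; unless something else is named they are given in electronic energy with zero-point energy, in the gas phase, at ωB97M-V/def2-TZVP//B3LYP-D3(BJ)/def2-SVP. At the level of the geometry itself the climb comes out as a barrier of 17.0 kcal/mol in electronic energy above the separated molecules at B3LYP-D3(BJ)/def2-SVP in the gas phase. The splitting of that number into parts is as follows: the 19.6 kcal/mol of electronic energy to distort partner A, the 7.7 kcal/mol of electronic energy to distort partner B and the electronic interaction energy of -10.3 kcal/mol between them add up to the barrier of 17.0 kcal/mol in electronic energy above the separated molecules at B3LYP-D3(BJ)/def2-SVP in the gas phase. The refined energy yields a barrier of 25.1 kcal/mol in electronic energy with zero-point energy above the separated molecules at ωB97M-V/def2-TZVP//B3LYP-D3(BJ)/def2-SVP in the gas phase. On that quantity, the blind forecast of 22.0 kcal/mol for the barrier in electronic energy with zero-point energy above the separated molecules at ωB97M-V/def2-TZVP//B3LYP-D3(BJ)/def2-SVP in the gas phase lies 3.1 kcal/mol under the calculated value. The whole reaction has a reaction energy of -42.2 kcal/mol in electronic energy with zero-point energy between the separate, relaxed molecules of the two sides at ωB97M-V/def2-TZVP//B3LYP-D3(BJ)/def2-SVP in the gas phase.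

There remains the question of how far the bonds have come at the saddle point. A word on definitions: the bond orders are of Wiberg's kind, in the IAO basis and the charges are IAO charges, at B3LYP-D3(BJ)/def2-SVP. The analysis assigns a bond order of 0.36 for C4-C9 at the transition state and a bond order of 0.35 for C6-C7. In terms of progress, on average the two forming bonds stand at 35% of their change in bond order. As to the place of the saddle point on the path, the blind forecast that the transition state would be early holds: the saddle point is early.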